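Groups first, straight off the drawing. In `COC(=O)[C:4](C)=[N+:7]=[N-:8]` the carbon C4 bears a methyl group and a methyl ester, with the ester's carbonyl carbon bonded directly to C4. C4 is double-bonded to N7, which is double-bonded to the terminal N8; N7 has the formal plus charge, N8 the formal minus. In `CC[C:3](C)=[S:5]` the carbon C3 bears a methyl group and an ethyl group and is double-bonded to S5. Whole step as drawn: `COC(=O)[C:4](C)=[N+:7]=[N-:8].CC[C:3](C)=[S:5]>>CC[C@@:3]1(C)[N:8]=[N:7][C@@:4](C)(C(=O)OC)[S:5]1`. As drawn, from left to right, this step is a 1,3-dipolar cycloaddition of a diazo compound to a thiocarbonyl group.

Two bonds form: C4-S5 joins the diazo carbon to sulfur, and N8-C3 joins the terminal nitrogen to the thiocarbonyl carbon. C4-N7 drops to a single bond, and S5-C3 drops to a single bond. The product `CC[C@@:3]1(C)[N:8]=[N:7][C@@:4](C)(C(=O)OC)[S:5]1` is a neutral ring of five atoms, read round as C3, N8, N7, C4, S5, with a double bond between N7 and N8. Each of C3 and C4 is a drawn stereocentre in that ring.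

No structure was relaxed in a solvent model: each such model acts on the gas-phase geometries as they are; the barriers told here are electronic energies, all at B3LYP-D3(BJ)/def2-SVP; each barrier stands above the separated molecules. For this step the calculation gives a barrier of 3.2 kcal/mol in the gas phase and of 4.8 kcal/mol in a conductor-like polarizable continuum model of acetonitrile: a change of +1.6 kcal/mol. With 47 steps of this class counted, the same change of medium shifts the barrier by +1.8 kcal/mol in the median, and by +0.8 kcal/mol to +2.6 kcal/mol in eight of ten; this step is not one of the counted; it lies within that span. As for a further step of this class, its barrier in the gas phase plus 1.8 kcal/mol stands for the one in the conductor-like model of acetonitrile, the margin being 1.0 kcal/mol (so far does the span reach from its median); the margin takes up the spread of the shift: how near a continuum model comes to a real solvent is another matter; with 1.0 kcal/mol of margin on 1.8 kcal/mol, eight cases of ten share the sign of the shift, while its size runs from +0.8 kcal/mol to +2.6 kcal/mol: which way is settled, how far is not. On the present step 3.2 kcal/mol plus 1.8 kcal/mol comes out at 5.0 kcal/mol, beside 4.8 kcal/mol computed in the conductor-like model of acetonitrile, a distance of 0.2 kcal/mol, inside the margin; had nothing been added, 1.6 kcal/mol would lie between the two.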